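`CO[c:4]1o[cH:5][cH:9][cH:7]1.CCC(=O)/[CH:1]=[CH:6]\C`

We have two bonds to make on this board, C4-C6 and C5-C1, and none to break outright, in `CO[c:4]1o[cH:5][cH:9][cH:7]1.CCC(=O)/[CH:1]=[CH:6]\C>>CCC(=O)[C@@H:1]1[C@@H:5]2O[C@@:4](OC)([CH:7]=[CH:9]2)[C@@H:6]1C`. As drawn, from left to right, this step is a Diels-Alder reaction. Let us read the rest off the drawing. C4 carries the methoxy group, and C4 and C5 are both bonded to the ring oxygen. C1 carries the propanoyl group, and C6 carries the methyl group. In the product C4-C7 drops to a single bond, C9-C5 drops to a single bond and C6-C1 drops to a single bond, while C7-C9 rises to a double bond. The ring oxygen stays bonded to C4 and C5 throughout. The transition state we are looking at is exo, with the propanoyl group as the reference group, and has that group's carbonyl s-cis to the reacting C6-C1 double bond, and its reacting atoms form a ring of six atoms.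

Now the questions for the board. How high is this saddle point? What becomes of that height when we move from one kind of energy to the next? And where does the step end?

Before any number, we settle the convention: unless something else is named, an energy here is an electronic energy at ωB97M-V/def2-TZVP on geometries from B3LYP-D3(BJ)/def2-SVP in the gas phase and a barrier is counted from the separated molecules. The calculation gives a 23.0 kcal/mol barrier above the separated molecules, in electronic energy at ωB97M-V/def2-TZVP//B3LYP-D3(BJ)/def2-SVP in the gas phase. Let us go through the kinds of energy, one at a time. Next comes a 24.5 kcal/mol barrier above the separated molecules, in electronic energy with zero-point energy at ωB97M-V/def2-TZVP//B3LYP-D3(BJ)/def2-SVP in the gas phase. Enthalpy is our following stop, and there we have a 23.8 kcal/mol barrier above the separated molecules, in enthalpy at ωB97M-V/def2-TZVP//B3LYP-D3(BJ)/def2-SVP in the gas phase. Free energy is the stop after that, where we find a 38.1 kcal/mol barrier above the separated molecules, in free energy (harmonic, 1 atm) at ωB97M-V/def2-TZVP//B3LYP-D3(BJ)/def2-SVP in the gas phase. We now swap the treatment of the low modes and arrive at a 38.8 kcal/mol barrier above the separated molecules, in free energy (low modes after Grimme, 1 atm) at ωB97M-V/def2-TZVP//B3LYP-D3(BJ)/def2-SVP in the gas phase.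

One choice remains, the standard state. The standard state of a free energy is the reference concentration or pressure at which each species is counted, and for a dissolved species that reference is a fixed concentration. Under that reference we write a 36.9 kcal/mol barrier above the separated molecules, in free energy (low modes after Grimme, 1 M) at ωB97M-V/def2-TZVP//B3LYP-D3(BJ)/def2-SVP in the gas phase. Its harmonic counterpart is a 36.2 kcal/mol barrier above the separated molecules, in free energy (harmonic, 1 M) at ωB97M-V/def2-TZVP//B3LYP-D3(BJ)/def2-SVP in the gas phase.

Now for the end of the path. We note a 0.2 kcal/mol reaction energy between the minima at the two ends of the path, in electronic energy at B3LYP-D3(BJ)/def2-SVP in the gas phase. We close on a -8.8 kcal/mol reaction energy between the minima at the two ends of the path, in electronic energy at ωB97M-V/def2-TZVP//B3LYP-D3(BJ)/def2-SVP in the gas phase.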